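What sits on and next to the reacting atoms can be read from the drawing: `CC(=O)c1ccc([C@@:9]2(C(F)(F)F)[CH2:8][C:7](=O)[O:3]2)cc1>>CC(=O)c1ccc([C:9](C(F)(F)F)=[O:3])cc1.O=[C:7]=[CH2:8]`.

The step drawn here, read from left to right, is a [2+2] cycloreversion of a beta-lactone to a ketene and a carbonyl compound.

Which groups stand on C9? This carbon carries a trifluoromethyl group and a benzene ring, and an acetyl group stands on that benzene ring, para to C9. Its two remaining bonds go to O3 and C8, and its configuration is drawn as defined.

What lies beside C9 in the lactone? C8 is a methylene carbon with two hydrogens, and its other neighbour is C7. C7 is a carbonyl carbon: it bears a doubly bonded oxygen outside the ring and a single bond to O3. The atoms C9, C8, C7 and O3 make up a four-membered ring.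

Which bonds change? Two bonds break, C8-C9 and O3-C7, and these two share no atom. C8-C7 rises to a double bond. C9-O3 rises to a double bond as well.

What do the two fragments become? One is ketene, with C8 as its methylene end and C7 as the carbon between C8 and the oxygen. The other is a ketone in which O3 is the carbonyl oxygen on C9, flanked by the trifluoromethyl group and the benzene ring. With the acetyl group, this molecule has two ketone groups, para to each other.

No structure was relaxed in a solvent model: each such model acts on the gas-phase geometries as they are; barriers are heights above the reactant at its lowest located minimum; one level serves throughout, B3LYP-D3(BJ)/def2-SVP, and the energies are electronic.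

The barrier of this step is 55.2 kcal/mol in a conductor-like polarizable continuum model of acetonitrile, 55.9 kcal/mol in the SMD (solvation model based on density) continuum model of acetonitrile; that makes a shift of +0.7 kcal/mol.

Taking the 167 counted steps of the class together, the same change of model shifts the barrier by +0.5 kcal/mol in the median, and by +0.3 kcal/mol to +0.8 kcal/mol in eight of ten; this step belongs to those counted and lies within that span.

With a further step of the class in view, add 0.5 kcal/mol to its barrier in the conductor-like model of acetonitrile to estimate the one in the SMD model of acetonitrile; the margin that goes with the estimate is 0.3 kcal/mol, the farthest that the span runs from its median; what the margin covers is the shift's spread among the counted steps, not a model's error; at 0.3 kcal/mol the margin is over half of the median's 0.5 kcal/mol: the rule says which way the barrier shifts rather than how far.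

Taking this step as the case, 55.2 kcal/mol plus 0.5 kcal/mol is 55.7 kcal/mol; the barrier computed in the SMD model of acetonitrile is 55.9 kcal/mol; the two lie 0.2 kcal/mol apart, inside the margin; had nothing been added, 0.7 kcal/mol would lie between the two.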